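In `C[N-:7][N+:2]#[C:6]c1ccc(C#N)cc1.FC(F)(F)[C:4]#[N:3]>>C[n:7]1[n:2][c:6](-c2ccc(C#N)cc2)[n:3][c:4]1C(F)(F)F`, the bonds you have to make are C6-N3 and N7-C4. C6-N2 and N3-C4 are drawn triple on the left and stand inside the ring on the right. The step drawn here, read from left to right, is a 1,3-dipolar cycloaddition of a nitrile imine to a cyano group. As for who is who, partner A is `C[N-:7][N+:2]#[C:6]c1ccc(C#N)cc1`, which bears N2, C6 and N7, and partner B is `[N:3]#[C:4]C(F)(F)F`, which bears N3 and C4. Now look at the neighbours of the reacting atoms. Partner A is drawn with a negative charge on N7 and a positive charge on N2. C6 carries a phenyl ring with a cyano group at its para position, N7 carries a methyl group, and C4 carries the trifluoromethyl group. The product has a five-membered ring holding three nitrogen atoms. What do you want to know from here? How far apart are the reacting atoms at the saddle point, which new bond has come further there, which partner hands over electrons, and how high is the barrier?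

Start with the geometry. The optimised transition state has lengths of 2.36 Å for C6-N3 and 2.16 Å for N7-C4 at the transition state. At the other end of the path you find a C6-N3 distance of 1.37 Å at the product end of the path and an N7-C4 distance of 1.36 Å. To follow each bond along the path, note that the charges are IAO charges and the bond orders are of Wiberg's kind, in the IAO basis, at B3LYP-D3(BJ)/def2-SVP. The saddle point shows a C6-N3 bond order of 0.17 at the transition state and an N7-C4 bond order of 0.25. And the two triple bonds of the starting materials? There you have a C6-N2 bond order of 2.11 at the transition state and an N3-C4 bond order of 2.64. In terms of progress, C6-N3 stands at 13% of its change in bond order, and N7-C4 stands at 18% of its change in bond order. Which of the new bonds has come further, then? At the transition state, N7-C4 and C6-N3 are about equally far along. And where does the saddle point lie between the two ends of the step? The two forming bonds have made 15% of their change in bond order on average at the transition state, and the transition state is early.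

Which partner hands over electrons? Partner A has given up 0.16 e of charge at the transition state, and partner B has taken up 0.16 e of charge at the transition state. For N7 you start with N7 with a charge of -0.30 e at the reactant end of the path and arrive at N7 with a charge of -0.22 e at the transition state. On the orbital side, the gap from the HOMO of partner A to the LUMO of partner B at B3LYP-D3(BJ)/def2-SVP, 4.9 eV, is smaller than the gap from the HOMO of partner B to the LUMO of partner A at B3LYP-D3(BJ)/def2-SVP, 8.5 eV.

Now the energies, and for these, unless the sentence names something else, read every energy as electronic energy at ωB97M-V/def2-TZVP on geometries from B3LYP-D3(BJ)/def2-SVP in the gas phase and every barrier as measured from the separated molecules. What does it cost to bend each partner into shape? The electronic distortion energy of partner A at B3LYP-D3(BJ)/def2-SVP in the gas phase, 10.5 kcal/mol, is larger than that of partner B, 5.2 kcal/mol. Against that cost stands an electronic interaction energy of -20.1 kcal/mol between the two distorted partners at the transition state at B3LYP-D3(BJ)/def2-SVP in the gas phase.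

How high is the barrier, then? The calculation gives a barrier that comes to -1.4 kcal/mol above the separated molecules, in electronic energy at ωB97M-V/def2-TZVP//B3LYP-D3(BJ)/def2-SVP in the gas phase, and beside it stands a barrier that comes to 5.8 kcal/mol above the complex of the two partners, in electronic energy at ωB97M-V/def2-TZVP//B3LYP-D3(BJ)/def2-SVP in the gas phase. The minus sign means that the saddle point lies below the separated molecules, which first bind to a complex 7.2 kcal/mol below them. And where does the step end? It closes with a reaction energy of -99.6 kcal/mol between the separate, relaxed molecules of the two sides, in electronic energy at ωB97M-V/def2-TZVP//B3LYP-D3(BJ)/def2-SVP in the gas phase.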